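A: Take `COC(=O)Oc1cccc(-[c:8]2[n:3][s:4][c:7](=O)[o:6]2)c1>>COC(=O)Oc1cccc([C:8]#[N+:3][S-:4])c1.O=[C:7]=[O:6]`. On the left, C8 carries the aryl ring, C7 carries a carbonyl oxygen, and O6 links C7 to C8.

B: And the other side of the ring?

A: N3 is bonded to C8 and to S4, and S4 closes back onto C7. The heterocycle has five members. The aryl ring also bears a methyl carbonate group, meta to C8, and nothing in that group changes in the drawing.

B: What must break?

A: Two ring bonds, C8-O6 and S4-C7. C7-O6 rises to a double bond, and C7 leaves with O6 and its carbonyl oxygen. C8-N3 is drawn as a triple bond on the right, with a formal positive charge on N3 and a formal negative charge on S4.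

B: Name the step.

A: The step drawn here, read from left to right, is a loss of carbon dioxide from a 1,3,4-oxathiazol-2-one to a nitrile sulfide.

B: Then the open questions. How high is the saddle point? And when someone quotes "the barrier", which number do they mean, given that one saddle point carries several?

A: Start with the convention: barriers are counted from the reactant at its lowest located minimum; unless something else is named they are given in electronic energy, in the gas phase, at ωB97M-V/def2-TZVP//B3LYP-D3(BJ)/def2-SVP. The step has a barrier in electronic energy above the reactant at its lowest located minimum at ωB97M-V/def2-TZVP//B3LYP-D3(BJ)/def2-SVP in the gas phase that comes to 41.9 kcal/mol.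

B: What happens once zero-point energy comes in?

A: The step then shows a barrier in electronic energy with zero-point energy above the reactant at its lowest located minimum at ωB97M-V/def2-TZVP//B3LYP-D3(BJ)/def2-SVP in the gas phase that comes to 39.8 kcal/mol.

B: What exactly is the enthalpy of activation?

A: The enthalpy of activation is the enthalpy of the transition state minus the enthalpy of the reactant. For this step the calculation finds a barrier in enthalpy above the reactant at its lowest located minimum at ωB97M-V/def2-TZVP//B3LYP-D3(BJ)/def2-SVP in the gas phase that comes to 40.4 kcal/mol.

B: And free energy, with plain harmonic modes?

A: Here the step shows a barrier in free energy (harmonic, 1 atm) above the reactant at its lowest located minimum at ωB97M-V/def2-TZVP//B3LYP-D3(BJ)/def2-SVP in the gas phase that comes to 38.7 kcal/mol.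

B: Does the treatment of the low modes touch that number?

A: The low-mode treatment brings a barrier in free energy (low modes after Grimme, 1 atm) above the reactant at its lowest located minimum at ωB97M-V/def2-TZVP//B3LYP-D3(BJ)/def2-SVP in the gas phase that comes to 39.0 kcal/mol.

B: Last, what of the other standard state?

A: The harmonic treatment gives a barrier in free energy (harmonic, 1 M) above the reactant at its lowest located minimum at ωB97M-V/def2-TZVP//B3LYP-D3(BJ)/def2-SVP in the gas phase that comes to 38.7 kcal/mol. The low-mode treatment gives a barrier in free energy (low modes after Grimme, 1 M) above the reactant at its lowest located minimum at ωB97M-V/def2-TZVP//B3LYP-D3(BJ)/def2-SVP in the gas phase that comes to 39.0 kcal/mol.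

B: Where does the step lead, once carbon dioxide has gone?

A: The path has a reaction energy of 17.6 kcal/mol in electronic energy between the minima at the two ends of the path at ωB97M-V/def2-TZVP//B3LYP-D3(BJ)/def2-SVP in the gas phase. The step has a reaction energy of 8.7 kcal/mol in electronic energy between the minima at the two ends of the path at B3LYP-D3(BJ)/def2-SVP in the gas phase.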